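Let us put the two reactants on the board as they stand at the reactant end, every bond still as drawn. On the left we have `C[C-:2](O)[NH+:5]=[CH2:8]`. Its carbon C2 bears a methyl group, a hydroxyl group and a formal negative charge. Next to it comes N5, which bears a hydrogen and a formal positive charge and is drawn with a double bond to the methylene carbon C8. On the right we have methanol, `O[CH3:9]`, and the atoms that matter there are its carbon C9 and one of its hydrogens, H9.

Now the product, `C[C:2](O)([NH:5][CH3:8])[CH2:9]O`. Reading across the arrow, C9-H9 breaks, C8-H9 forms, and C2-C9 forms. The hydrogen leaves the methanol carbon and ends up on C8, which becomes a methyl group on nitrogen, while the carbon it left is joined to C2 and keeps its hydroxyl group.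

Our questions for the walk along the path are these. Does the hydrogen let go of C9 while it takes hold of C8, or are these separate events? Where on the path does the transition state lie? How high is the climb?

Two conventions before we start. For the bonds, by bond order is meant the Wiberg bond order in the IAO basis, by charge the IAO charge. For the energies, the level is B3LYP-D3(BJ)/def2-SVP in the gas phase and the energies are given in electronic energy, unless something else is named; a barrier is counted from the complex of the two partners.

We begin where the bond changes set in, and we look at where H9 stands between its two carbons and at the gap from C2 to C9. In the calculation, 1% into the stretch of the path in which the bonds change, the electronic energy at B3LYP-D3(BJ)/def2-SVP in the gas phase stands at 9.6 kcal/mol above the complex of the two partners; C2-C9 is 2.73 Å long (bond order 0.03), C8-H9 is 1.96 Å long (0.08), C9-H9 is 1.12 Å long (0.88).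

Next we ask about the hydrogen itself, which has one bond to give up and one to make. As for these two, along the path C8-H9 and C9-H9 change together. To put places on that, C8-H9 is half changed at 31% of the stretch of the path in which the bonds change, and C9-H9 is half changed at 31% of that stretch.

And the top of the hill? On the same scale, the transition state comes at 32% of that stretch. For the carbon-carbon bond, C2-C9 is half changed at 51% of that stretch.

Now the height. The path we are walking has a barrier in electronic energy above the complex of the two partners at B3LYP-D3(BJ)/def2-SVP in the gas phase that comes to 26.9 kcal/mol. A single-point energy on the same geometries yields a barrier in electronic energy above the complex of the two partners at ωB97M-V/def2-TZVP//B3LYP-D3(BJ)/def2-SVP in the gas phase that comes to 27.5 kcal/mol.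

What remains is the product end. There we look at the same three distances again, with H9 now counted among the hydrogens on C8, and we ask how close C9 has come to C2. At that end, 99% into the stretch of the path in which the bonds change, the electronic energy at B3LYP-D3(BJ)/def2-SVP in the gas phase stands at 20.4 kcal/mol below the complex of the two partners; C2-C9 is 1.90 Å long (bond order 0.81), C8-H9 is 1.10 Å long (0.94), C9-H9 is 2.32 Å long (0.01).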